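Here is the problem as it is set. We are given the step `C[C@@:5]12[C@@H](O[C@@H:2]1[CH3:6])[CH2:7]2>>C[C:5]1=[CH:7][C@@H]1O[CH:2]=[CH2:6].[H][H]`, in which the bicyclic ether `C[C@H]1O[C@H]2C[C@]21C` gives the vinyl ether `C=CO[C@H]1C=C1C` and a molecule of hydrogen. How high is the barrier, and what is the reaction energy? The convention is this: unless something else is named, an energy here is an electronic energy at M06-2X/def2-TZVP on geometries from B3LYP-D3(BJ)/def2-SVP in the gas phase, and a barrier is counted from the minimum at the reactant end of the path.

We begin with the drawings. In the reactant a four-membered ether ring and a three-membered carbon ring share an edge, and C5 is one of the two shared atoms. C2 carries the ring oxygen and the methyl carbon C6. C7 is the methylene corner of the three-membered ring. Three bonds break: C6-H6, C2-C5 and C7-H7. One bond, H6-H7, forms. C6-C2 rises to a double bond, and C7-C5 rises to a double bond inside the small ring. At the saddle point the reacting atoms form a ring of six atoms.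

What would one say from the structures alone? The forecaster reasoned that losing hydrogen in this way should be costly, since three sigma bonds would have to give way before the new bonds could pay anything back. It thought that opening the fused four-membered ring should ease the climb, and that the oxygen on C2 should help the developing vinyl ether. It expected the cyclopropene in the product and the plain methyl hydrogens to count against that. For the geometry the forecaster pictured the two hydrogens already near the separation of a stretched hydrogen molecule. It expected C2-C5 to be much elongated but still short of severed, since that bond should start stretching soon along the path.

Now we ask the calculation. For the climb it returns a barrier of 98.5 kcal/mol in electronic energy above the minimum at the reactant end of the path at M06-2X/def2-TZVP//B3LYP-D3(BJ)/def2-SVP in the gas phase. The blind forecast of 57.0 kcal/mol for the barrier in electronic energy above the minimum at the reactant end of the path at M06-2X/def2-TZVP//B3LYP-D3(BJ)/def2-SVP in the gas phase was 41.5 kcal/mol too low.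

Next we look at the saddle-point geometry, which has H6-H7 at 0.93 Å and C6-H6 at 1.57 Å and C2-C5 at 2.27 Å and C7-H7 at 1.51 Å at the transition state. On the hydrogen pair, the forecast of 1.05 Å for H6-H7 was 0.12 Å too long, which counts as a hit. The forecast of 2.25 Å for C2-C5 was 0.02 Å too short, which counts as a hit.

How evenly do the bonds change? A word on definitions: charges are IAO charges and bond orders are Wiberg bond orders in the IAO basis, at B3LYP-D3(BJ)/def2-SVP. By that count the four forming and breaking bonds have made 62% of their change in bond order on average at the transition state, and the optimised structure has a synchronicity of 0.95 at the transition state. As for the course of events, along the path the bonds change in one stage.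

The answer: a barrier of 98.5 kcal/mol in electronic energy above the minimum at the reactant end of the path at M06-2X/def2-TZVP//B3LYP-D3(BJ)/def2-SVP in the gas phase; a reaction energy of 49.0 kcal/mol in electronic energy between the minima at the two ends of the path at M06-2X/def2-TZVP//B3LYP-D3(BJ)/def2-SVP in the gas phase.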